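One bond has to be made and one broken in `C/[CH:9]=[C:4](\[C:8](N)=C/O)[NH2:6]>>C[CH:9](/[C:8](N)=C\O)[C-:4]=[NH2+:6]`: C8-C9 forms and C8-C4 breaks. What is called its class here: steps of two public data sets, computed anew, whose bonds form, break and change in order between the same elements and in the same pattern as this one's. The reactant `C/[CH:9]=[C:4]([NH2:6])\[C:8](N)=C/O` is a neutral open chain of five carbons with two carbon-carbon double bonds. One end of the chain is a methyl group on C9, and C9 also bears one hydrogen and is doubly bonded to C4. C4 carries the amino group of N6, with two hydrogens on that nitrogen, and its third neighbour is C8. C8 bears a second amino group and is doubly bonded to the terminal carbon of the chain, which carries one hydrogen and a hydroxyl group. Neither C4 nor C8 has a hydrogen of its own. C8 passes from C4 to C9 as a unit: it keeps its amino group and its double bond on both sides of the arrow, and no hydrogen changes its atom in this step. C4-C9 drops to a single bond, and C4-N6 rises to a double bond. At the saddle point C4, C8 and C9 form a ring of three atoms, and C4-N6 lies outside that ring. In the product `C[CH:9]([C-:4]=[NH2+:6])/[C:8](N)=C\O` the new connection is the one at C9, which now bears the methyl group, one hydrogen, C4 and C8. C4 is bound to C9 and N6 alone and carries a formal negative charge. N6, with its two hydrogens, carries a formal positive charge, and the molecule is neutral overall. Geometries from B3LYP-D3(BJ)/def2-SVP; on them electronic energies in the gas phase, barriers from the minimum at the reactant end of the path. -1.2 kcal/mol: by so much this step's barrier moves from M06-2X/def2-TZVP, 65.5 kcal/mol, to ωB97M-V/def2-TZVP, 64.3 kcal/mol. That move has a median of -0.3 kcal/mol in its class (116 steps computed alike) and runs from -1.1 kcal/mol to +0.6 kcal/mol in eight of ten: this step lies under the lower end of that span. The class's median move, -0.3 kcal/mol, is small: what counts on a next step of this class computed alike is the allowance: the barrier at M06-2X/def2-TZVP with the median added came within 0.9 kcal/mol of the barrier at ωB97M-V/def2-TZVP in eight of ten or more of these steps. For this step too the sum came within the allowance: 65.2 kcal/mol, 0.9 kcal/mol from its barrier at ωB97M-V/def2-TZVP; the allowance is the longer of the span's two sides, so a step beyond the span's nearer end can still lie within the allowance; taken as it is, the barrier at M06-2X/def2-TZVP misses that at ωB97M-V/def2-TZVP by 1.2 kcal/mol; this step is itself among the 116 steps counted.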